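On seeing the structures, the forecaster thought of two transformations folded into one event. The forecaster pictured the hydroxyl hydrogen moving to the imine nitrogen while the neighbouring carbon-carbon bond gives way. It reasoned that this would release the small carbonyl fragment and would leave a carbene-like carbon bearing an amino group. That carbon was expected to insert into a vinylic bond to hydrogen of the unactivated alkene. The forecaster argued that so many bonds changing at once should cost a great deal of energy, and it reasoned that the amino group and the basic nitrogen would give only partial relief. For the geometry, the forecaster pictured a three-centred insertion, in which the new carbon-carbon bond would still be long. It thought that the bond to hydrogen would be stretched only in part, since hydrogen transfer was expected to trail the approach. The forecaster judged that the fragmentation would be well along while the insertion would be only partly developed, and it concluded that the transition state should be called central.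

Let us now put the names on the board: partner A is `[H]/[N:9]=[CH:7]/[CH2:10][OH:6]`, which bears H6, O6, C7, N9 and C10, and partner B is `C=[CH2:8]`, which bears H8 and C8. The whole step reads `C=[CH2:8].[H]/[N:9]=[CH:7]/[CH2:10][OH:6]>>[O:6]=[CH2:10].C=[CH:8][CH2:7][NH2:9]`. Reading off the drawing, N9-H6, C7-H8 and C7-C8 form. On the other side of the ledger, O6-H6, C10-C7 and C8-H8 break.

We go to the optimised saddle point and start with the insertion corner. The carbon-carbon contact there shows a C7-C8 distance of 2.17 Å at the transition state, against a C7-C8 distance of 1.51 Å at the product end of the path. On that length, the blind forecast of 2.20 Å for C7-C8 at the transition state came out 0.03 Å too long, which counts as a hit. The hydrogen that changes carbons is next on our board, with a C8-H8 distance of 1.42 Å and a C7-H8 distance of 1.20 Å. The forecast of 1.35 Å for C8-H8 came out 0.07 Å too short, which counts as a hit. On the fragmentation side the structure has a C10-C7 distance of 2.71 Å and an O6-H6 distance of 2.03 Å. The motion across the saddle carries a single imaginary frequency of 1208i cm-1, and C8-H8 makes up 80% of the stretching of the several forming and breaking bonds in the imaginary mode.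

Before we ask how far each bond has come, a word on terms: by bond order is meant the Wiberg bond order in the IAO basis, by charge the IAO charge, at B3LYP-D3(BJ)/def2-SVP. Within the proton shift, O6-H6 stands at 98% of its change in bond order at the transition state, and N9-H6 stands at 96% of its change in bond order. For the carbon-carbon cleavage, C10-C7 stands at 91% of its change in bond order. In the insertion triangle, C8-H8 stands at 67% of its change in bond order, C7-H8 stands at 66% of its change in bond order, and C7-C8 stands at 47% of its change in bond order. By this measure the hydrogen transfer is ahead of the new carbon-carbon bond, so the forecaster's guess that it would trail the approach does not hold. Over the whole set, the several forming and breaking bonds have made 78% of their change in bond order on average. As for the course of events, the path runs in two stages through a single transition state, with no minimum between them, and along the path C8-H8 lags behind C10-C7. Where the saddle sits on that course is our next question: the blind forecast that the transition state would be central does not hold: this is a late transition state.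

Now the energy, and the convention comes with it: what follows is electronic energy at M06-2X/def2-TZVP on geometries from B3LYP-D3(BJ)/def2-SVP in the gas phase wherever nothing else is named, with each barrier counted from the complex of the two partners. We can split the cost between the two molecules, and the 56.0 kcal/mol of electronic energy to distort partner A, the 27.5 kcal/mol of electronic energy to distort partner B and the electronic interaction energy of -13.3 kcal/mol between them add up to the barrier of 70.2 kcal/mol in electronic energy above the separated molecules at B3LYP-D3(BJ)/def2-SVP in the gas phase. The two ends of the path are separated by a 0.4 kcal/mol reaction energy in electronic energy between the minima at the two ends of the path at M06-2X/def2-TZVP//B3LYP-D3(BJ)/def2-SVP in the gas phase. For the climb itself the calculation finds an 81.4 kcal/mol barrier in electronic energy above the complex of the two partners at M06-2X/def2-TZVP//B3LYP-D3(BJ)/def2-SVP in the gas phase. Set against that height, the blind forecast of 72.0 kcal/mol for the barrier in electronic energy above the complex of the two partners at M06-2X/def2-TZVP//B3LYP-D3(BJ)/def2-SVP in the gas phase came out 9.4 kcal/mol too low.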